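I read the drawing. `C1CC([C:7]#[N+:2][N-:3][C:1](C2CC2)=[O:8])C1>>C1CC([c:7]2[o:8][c:1](C3CC3)[n:3][n:2]2)C1` On the left, C7 carries a cyclobutyl ring and is drawn with a triple bond to N2. N2 bears the positive charge and is joined to N3, which bears the negative charge. N3 is bonded to C1. C1 carries a cyclopropyl ring and a double bond to O8. So C7 and O8 are the two ends of an open chain of five atoms: C7, N2, N3, C1, O8. One new bond forms, C7-O8. The product has a five-membered ring, with the cyclobutyl and cyclopropyl rings still in place, and it is drawn with no formal charges. As drawn, from left to right, this step is a ring closure of an N-acyl nitrile imine to a 1,3,4-oxadiazole.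

How high is the saddle point on the way to C7-O8? And which number do I call the barrier, when one saddle point can be quoted in several ways? I fix my ground now. What follows is electronic energy at ωB97M-V/def2-TZVP on geometries from B3LYP-D3(BJ)/def2-SVP in the gas phase, with each barrier counted from the reactant at its lowest located minimum, wherever nothing else is named. I begin with the bare electronic energy, and the calculation gives a 6.4 kcal/mol barrier in electronic energy above the reactant at its lowest located minimum at ωB97M-V/def2-TZVP//B3LYP-D3(BJ)/def2-SVP in the gas phase. I keep that as my reference.

Now I take the kinds of energy one at a time. Zero-point energy goes in, and I write down a 5.9 kcal/mol barrier in electronic energy with zero-point energy above the reactant at its lowest located minimum at ωB97M-V/def2-TZVP//B3LYP-D3(BJ)/def2-SVP in the gas phase. Enthalpy is next, and there I have a 5.3 kcal/mol barrier in enthalpy above the reactant at its lowest located minimum at ωB97M-V/def2-TZVP//B3LYP-D3(BJ)/def2-SVP in the gas phase. Free energy with harmonic vibrations brings me to a 7.3 kcal/mol barrier in free energy (harmonic, 1 atm) above the reactant at its lowest located minimum at ωB97M-V/def2-TZVP//B3LYP-D3(BJ)/def2-SVP in the gas phase. The barrier, counted from the reactant at its lowest located minimum, moves by 0.9 kcal/mol when free energy (harmonic, 1 atm) takes the place of electronic energy at B3LYP-D3(BJ)/def2-SVP in the gas phase: the two values count as about the same.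

What about the soft vibrations? In the treatment of low modes after Grimme, each vibration's entropy lies between that of a harmonic oscillator and that of a free rotor, the softer the vibration, the closer to the rotor, while zero-point energy and enthalpy stay harmonic. With that treatment I arrive at a 6.8 kcal/mol barrier in free energy (low modes after Grimme, 1 atm) above the reactant at its lowest located minimum at ωB97M-V/def2-TZVP//B3LYP-D3(BJ)/def2-SVP in the gas phase.

The standard state comes last among the kinds. For the harmonic treatment I note a 7.3 kcal/mol barrier in free energy (harmonic, 1 M) above the reactant at its lowest located minimum at ωB97M-V/def2-TZVP//B3LYP-D3(BJ)/def2-SVP in the gas phase. For the treatment after Grimme I note a 6.8 kcal/mol barrier in free energy (low modes after Grimme, 1 M) above the reactant at its lowest located minimum at ωB97M-V/def2-TZVP//B3LYP-D3(BJ)/def2-SVP in the gas phase.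

Now the starting point. The drawing has one molecule on the left. The path does have a minimum of its own at its reactant end. Here the climb comes out as a 4.5 kcal/mol barrier in electronic energy above the minimum at the reactant end of the path at ωB97M-V/def2-TZVP//B3LYP-D3(BJ)/def2-SVP in the gas phase.

Where does the step lead?

The step shows a -39.4 kcal/mol reaction energy in electronic energy between the minima at the two ends of the path at ωB97M-V/def2-TZVP//B3LYP-D3(BJ)/def2-SVP in the gas phase.

I also note a -30.9 kcal/mol reaction energy in electronic energy between the minima at the two ends of the path at B3LYP-D3(BJ)/def2-SVP in the gas phase.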